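`CN(C)C(=O)[CH:3]=[N+:2]=[N-:6].C[C:7]#[C:5]Br>>CN(C)C(=O)[C@H:3]1[N:2]=[N:6][C:5](Br)=[C:7]1C`

`COC(=O)[CH:3]=[N+:2]=[N-:6].C[C:7]#[C:5]Br>>COC(=O)[C@@H:3]1[N:2]=[N:6][C:5](Br)=[C:7]1C`

The pair shown is made of two reactions of a single class: from left to right as drawn, a 1,3-dipolar cycloaddition of a diazo compound to an alkyne each time.

Both members start from the same alkyne, with bromine on C5 and a methyl group on C7. In both, the other molecule on the left-hand side is a diazo compound, a chain of C3, N2 and N6 with a hydrogen on C3, a positive formal charge on N2 and a negative one on N6. The right-hand side of each reaction is a single molecule, a ring of five atoms: C3, N2, N6, C5 and C7. That ring holds two new bonds, C3-C7 and N6-C5. C3-N2, a double bond on the left-hand side, is a single bond on the right-hand side. C7-C5, a triple bond on the left-hand side, is a double bond on the right-hand side. The two formal charges are gone from the right-hand side. The one group that is changed stands on C3, an atom whose bonds change, and on both sides of each reaction it is bonded there through its carbonyl carbon. The two members differ at the next atom out from that carbonyl carbon, two bonds from C3: a nitrogen bearing two methyl groups in the dimethylcarbamoyl member, an oxygen bearing one methyl group in the methoxycarbonyl member.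

Reaction energies are ranked with their signs, the more negative being the lower, and not ranked at 1.0 kcal/mol or less apart; for both members the reaction energy is taken between the separate, relaxed molecules of the two sides, right-hand side less left-hand side; structures are not part of the comparison: reactants and products are those of B3LYP-D3(BJ)/def2-SVP, and so are the harmonic frequencies; the reaction energies compared come from the single level B3LYP-D3(BJ)/def2-SVP, for the gas phase; free energy is meant at 298.15 K, with each molecule as an ideal gas at 1 atm; two molecules end as one in both reactions: translation and rotation are given up for vibration, a loss of entropy that the free energy counts and the electronic energy does not.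

In electronic energy, -53.5 kcal/mol is computed as the reaction energy of the dimethylcarbamoyl member, -48.8 kcal/mol as that of the methoxycarbonyl member; the difference comes to 4.7 kcal/mol, and the lower value belongs to the dimethylcarbamoyl member.

The dimethylcarbamoyl member has a reaction energy of -36.5 kcal/mol in free energy, the methoxycarbonyl member one of -32.8 kcal/mol; the dimethylcarbamoyl member's reaction energy is the lower of the two, by 3.7 kcal/mol.

On paper, the methoxycarbonyl member's reaction forwards and the dimethylcarbamoyl member's backwards add up to an exchange, whose energy is the methoxycarbonyl member's reaction energy less the dimethylcarbamoyl member's.

The dimethylcarbamoyl member's reaction energy shifts by +17.0 kcal/mol between electronic energy and free energy; the methoxycarbonyl member's shifts by +16.0 kcal/mol: the difference goes from +4.7 kcal/mol to +3.7 kcal/mol, a change of 1.0 kcal/mol.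

Within the class (329 counted pairs from 315 reactions), a pair's difference changes by a median of 0.5 kcal/mol, against 17.5 kcal/mol for a reaction energy alone, both as sizes; in eight pairs out of ten the change is 1.3 kcal/mol or less; 261 pairs can be ranked in electronic energy, and in free energy the ranking is unchanged in 231, reversed in none and lost, as too close, in 30; this pair was itself counted.

In the case of one more pair from this class, take the difference as it stands in electronic energy and use that value in free energy: eight pairs out of ten stay within 1.3 kcal/mol; the ranking is kept in 231 of 261 ranked pairs; one reaction energy alone shifts by 17.5 kcal/mol in the median, at least double the 0.5 kcal/mol of a difference; the 1.3 kcal/mol reflects how the differences scatter, not how accurate the harmonic treatment is.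

In this pair the difference changes by 1.0 kcal/mol, within the rule's 1.3 kcal/mol; the ranking is the same both times: the dimethylcarbamoyl member lies lower in electronic energy and in free energy.

How often such an estimate holds was counted on some computed cases of the class; for further cases it may hold less often.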